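I begin with the drawing, the way the forecaster met it: `C[C:3]([N+](=O)[O-])=[CH2:8].Fc1cc(F)cc([C:5](=[O:6])[O:1][OH:2])c1>>C[C@:3]1([N+](=O)[O-])[CH2:8][O:2]1.Fc1cc(F)cc([C:5]([OH:6])=[O:1])c1`. The forecaster thought at once of the nitro group on C3 and reasoned that it should pull electron density out of the double bond. The step drawn here, read from left to right, is an epoxidation of an alkene by a peracid (the Prilezhaev reaction). Partner A is `[CH2:8]=[C:3](C)[N+](=O)[O-]`, which bears C3 and C8, and partner B is `[O:6]=[C:5]([O:1][OH:2])c1cc(F)cc(F)c1`, which bears O1, O2, H2, C5 and O6.

I read the structures before anything else. Partner A has a methyl group and a nitro group on C3, and C8 is a bare methylene end. Partner B carries two fluorine atoms on its ring. Three bonds form: C8-O2, C3-O2 and H2-O6. Two break: O2-H2 and O2-O1. On the alkene side, C3-C8 drops to a single bond; on the acid side, O1-C5 rises to a double bond and C5-O6 drops to a single bond. The first product has a three-membered ring. That settles what must change, and I move on.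

Now the forecast, step by step. The forecaster concluded that such an alkene should be a poor nucleophile toward O2. It reasoned that the barrier should sit above that of a plain alkyl alkene. It judged that the methyl group on C3 would help through donation but could not compensate for the nitro group. The forecaster argued that the two fluorine atoms should make O2 a better electrophile and should lower the barrier somewhat. The forecaster guessed a net barrier from those two pulls, counted from the complex of the two partners. It reasoned that the deactivated double bond should shift the transition state toward product. The forecaster expected O2-O1 to be stretched before enough positive character could build on O2. It assumed that H2 would lag and would stay attached to O2. It expected O2-H2 to lengthen slightly. The forecaster concluded that the transition state would be late.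

That is the whole forecast, and I fix it before I look further. Now I turn to the calculation and commit to one item at a time. The saddle point has a single imaginary frequency of 522i cm-1. The path runs in one stage.

One bond at a time, then. I take the peroxide link. The path starts from O2-O1 measuring 1.42 Å at the reactant end of the path and reaches O2-O1 measuring 1.82 Å at the transition state. The forecast of 1.92 Å for O2-O1 came out 0.10 Å too long, which counts as a hit.

Then the proton. The optimised structures give O2-H2 measuring 0.99 Å at the reactant end of the path, then O2-H2 measuring 1.03 Å at the transition state. The forecast of 1.04 Å for O2-H2 came out 0.01 Å too long, which counts as a hit.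

Three forming bonds remain. C8-O2 at the transition state, 1.84 Å, is shorter than C3-O2, 2.21 Å. O2-H2 at the transition state, 1.03 Å, is shorter than H2-O6, 1.60 Å. The finished bonds show C8-O2 measuring 1.44 Å at the product end of the path, C3-O2 measuring 1.39 Å and H2-O6 measuring 0.98 Å.

How far has each bond come? The charges are IAO charges and the bond orders are of Wiberg's kind, in the IAO basis, at B3LYP-D3(BJ)/def2-SVP. I go through them one by one. C8-O2 has covered 48% of the way to its product bond order at the transition state, and O2-O1 has covered 47% of the way to its product bond order. C3-O2 has covered 25% of the way to its product bond order, while H2-O6 has covered 22% of the way to its product bond order. For the proton's old bond, O2-H2 has covered 10% of the way to its product bond order. On average the several forming and breaking bonds stand at 30% of their change in bond order. The blind forecast that the transition state would be late does not hold: this is an early transition state.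

Sequence now. Along the path C8-O2 changes before C3-O2. Along the path C8-O2 and O2-O1 change together, and along the path H2-O6 and O2-H2 change together.

I look at the imaginary mode. Of the stretching of the several forming and breaking bonds in the imaginary mode, C8-O2 makes up 46%. Of the stretching of the several forming and breaking bonds in the imaginary mode, O2-O1 makes up 30%.

Charge between the partners is my next item. Partner A has given up 0.24 e of charge at the transition state, and partner B has taken up 0.24 e of charge at the transition state. On the orbitals, the gap from the HOMO of partner A to the LUMO of partner B at B3LYP-D3(BJ)/def2-SVP, 5.7 eV, is larger than the gap from the HOMO of partner B to the LUMO of partner A at B3LYP-D3(BJ)/def2-SVP, 5.0 eV.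

Only now do I need energies. Unless something else is named, an energy here is an electronic energy at ωB97M-V/def2-TZVP on geometries from B3LYP-D3(BJ)/def2-SVP in the gas phase, and a barrier is counted from the complex of the two partners. The step as a whole brings a reaction energy in electronic energy between the minima at the two ends of the path at ωB97M-V/def2-TZVP//B3LYP-D3(BJ)/def2-SVP in the gas phase that comes to -55.5 kcal/mol. The cost of the saddle point splits into shape and contact. The electronic distortion energy of partner B at B3LYP-D3(BJ)/def2-SVP in the gas phase, 25.7 kcal/mol, is larger than that of partner A, 3.1 kcal/mol. The 3.1 kcal/mol of electronic energy to distort partner A, the 25.7 kcal/mol of electronic energy to distort partner B and the electronic interaction energy of -13.2 kcal/mol between them add up to the barrier of 15.6 kcal/mol in electronic energy above the separated molecules at B3LYP-D3(BJ)/def2-SVP in the gas phase.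

The height I came for is a 33.3 kcal/mol barrier in electronic energy above the complex of the two partners at ωB97M-V/def2-TZVP//B3LYP-D3(BJ)/def2-SVP in the gas phase. The blind forecast of 24.0 kcal/mol for the barrier in electronic energy above the complex of the two partners at ωB97M-V/def2-TZVP//B3LYP-D3(BJ)/def2-SVP in the gas phase came out 9.3 kcal/mol too low.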